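Read the groups off the drawing, and start at the reacting atoms: `CO/[C:5](=[N:1]\C)[N-:9][N+:7]#[C:2]C(C)(C)C>>CO[c:5]1[n:1](C)[c:2](C(C)(C)C)[n:7][n:9]1`. As drawn, from left to right, this step is a ring closure of an N-imidoyl nitrile imine to a 4H-1,2,4-triazole.

What do you see at the two ends of the new bond? C2 carries a tert-butyl group, and N1 carries a methyl group. C5, bonded to both N1 and N9, carries a methoxy group. Now take the reactant as a whole: it is an open chain, and you can read it from N1 to C2. N1 is double-bonded to C5, C5 is single-bonded to N9, N9 is single-bonded to N7, and N7 is triple-bonded to C2. Where are the formal charges? N9 carries the negative one and N7 the positive one, and the molecule is neutral overall. And the other side? The product is a ring of five atoms, drawn with no formal charges. Which bond is new? C2-N1 forms, joining the two ends of the chain. Which bonds are gone? None breaks, but the drawing changes along the chain. C5-N1 drops to a single bond. N9-C5 rises to a double bond. C2-N7, triple in the reactant, is drawn double in the product.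

All energies are electronic energies in the gas phase; reaction energies are differences between the reactant and the product, each at its lowest located minimum; the geometries come from B3LYP-D3(BJ)/def2-SVP and stay the same at both levels. This step's reaction energy is -47.4 kcal/mol at B3LYP/def2-SVP and -50.4 kcal/mol at B3LYP-D3(BJ)/def2-SVP: the reaction energy shifts by -3.0 kcal/mol. In this class, with 65 steps counted, the shift has a median of -2.8 kcal/mol, eight of ten from -3.2 kcal/mol to -1.8 kcal/mol; this step, one of those counted, lies inside that span. For a further step of this class, the class's rule gives that step's reaction energy at B3LYP-D3(BJ)/def2-SVP as the one at B3LYP/def2-SVP less 2.8 kcal/mol, allowing 1.0 kcal/mol (how far that span reaches from its median); that margin is on the change of level alone. This step by the rule: -47.4 kcal/mol less 2.8 kcal/mol comes to -50.2 kcal/mol; at B3LYP-D3(BJ)/def2-SVP the calculation gives -50.4 kcal/mol, a gap of 0.2 kcal/mol, inside the margin; the rule aside, 3.0 kcal/mol separates the value at B3LYP/def2-SVP from the value at B3LYP-D3(BJ)/def2-SVP.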